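Groups on the reacting atoms first, straight from the drawing: `CC(=O)N(C)[C:1]1=[C:3](C(F)(F)F)[O:6][C:4](=[O:7])[C:10]1=[O:5]>>CC(=O)N(C)[C:1]([C:3](C(F)(F)F)=[O:6])=[C:10]=[O:5].[C-:4]#[O+:7]`. As drawn, from left to right, this step is a loss of carbon monoxide from a furan-2,3-dione to an alpha-oxoketene.

The reactant is a five-membered ring of four carbons and one oxygen. C1 carries the amide nitrogen, which in turn has a methyl and an acetyl group on it. C3, double-bonded to C1, carries the trifluoromethyl group and the ring oxygen O6. O6 links C3 to C4, a carbonyl carbon bearing O7. C4 is bonded to C10, a ketone carbon bearing O5, and C10 is bonded to C1. None of these ring carbons has a hydrogen on it as drawn.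

Two bonds break and none forms: O6-C4 and C4-C10. These are the only links between C4 and the rest of the ring, and C4 leaves with O7 as carbon monoxide, drawn with a minus charge on carbon and a plus charge on oxygen. C4-O7 rises to a triple bond. On the organic side the ring is gone. O6-C3 rises to a double bond, which makes C3 a ketone carbon bearing the trifluoromethyl group. C1-C3 drops to a single bond. C10-C1 rises to a double bond, and C10 is now the ketene carbon, double-bonded to O5 as well. C1 ends up bearing the amide nitrogen, the ketone carbon C3 and the ketene carbon C10.

Each barrier stands above the reactant at its lowest located minimum; the level is B3LYP-D3(BJ)/def2-SVP throughout, and the kind of energy is electronic; the structures are the gas-phase ones throughout, and a solvent model is laid on them in single-point calculations. This step has a barrier of 28.4 kcal/mol in a conductor-like polarizable continuum model of acetonitrile and one of 29.7 kcal/mol in the SMD (solvation model based on density) continuum model of acetonitrile, and the shift is +1.3 kcal/mol. Across the 368 steps counted in this class, the barrier shifts by a median of +1.2 kcal/mol, in eight of ten steps by +0.9 kcal/mol to +1.5 kcal/mol; this step, itself counted, lies within that span. If a further step of this class is in question, the estimate of the barrier in the SMD model of acetonitrile is the value in the conductor-like model of acetonitrile plus 1.2 kcal/mol; the margin that goes with the estimate is 0.3 kcal/mol, the farthest that the span runs from its median; no error of a continuum model is in that margin, only the spread of the shift. Taking this step as the case, 28.4 kcal/mol plus 1.2 kcal/mol is 29.6 kcal/mol; in the SMD model of acetonitrile the calculation finds 29.7 kcal/mol, a distance of 0.1 kcal/mol, inside the margin; without the 1.2 kcal/mol of the rule the gap is 1.3 kcal/mol.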